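Let us start with what we can read off the board. The dipole is `CC/[CH:6]=[N+:9](\C)[CH2-:3]`: C6 carries an ethyl group, N9 carries a methyl group and the formal positive charge, and C3 is a methylene end with the formal negative charge. The alkene is `C/[CH:1]=[CH:7]/OC(F)(F)F`: C1 carries a methyl group, C7 carries the trifluoromethoxy group through its oxygen, and the two substituents stand trans as drawn.

There are two ways to pair the ends. Here is one of them, drawn as path 2: `CC/[CH:6]=[N+:9](\C)[CH2-:3].C/[CH:1]=[CH:7]/OC(F)(F)F>>CC[C@H:6]1[N:9](C)[CH2:3][C@@H:7](OC(F)(F)F)[C@@H:1]1C`. C6-C1 and C3-C7 form, and path 1 makes the same two bonds. Here is the other, drawn as path 4: `CC/[CH:6]=[N+:9](\C)[CH2-:3].C/[CH:1]=[CH:7]/OC(F)(F)F>>CC[C@@H:6]1[N:9](C)[CH2:3][C@@H:1](C)[C@@H:7]1OC(F)(F)F`. C6-C7 and C3-C1 form, and path 3 makes the same two bonds. Within each pairing the paths go by name: paths 2 and 4 are exo, paths 1 and 3 are endo, with the methyl on the alkene as the reference group. The reacting atoms form a ring of five atoms at each transition state. On every path C6-N9 drops to a single bond and C1-C7 drops to a single bond.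

What would we guess from the drawings alone? The forecaster reasoned that C3 would be the nucleophilic end of the dipole and the easier one to reach. It thought that the trifluoromethoxy group would make C7 the electrophilic carbon. The forecaster expected that pairing C3 with C7 would give the best match of charges and would keep the ethyl group away from the carbon bearing the trifluoromethoxy group. The forecaster judged that paths 1 and 2 would lie below paths 3 and 4. It also expected that exo would lie below endo within each pairing.

Unless something else is named, barriers are counted from the separated molecules and given in electronic energy, in the gas phase, at ωB97M-V/def2-TZVP//B3LYP-D3(BJ)/def2-SVP. The blind forecast that the barriers would rise in the order path 2, path 1, path 4 and path 3 does not hold: in rising order of the barrier in electronic energy above the separated molecules at ωB97M-V/def2-TZVP//B3LYP-D3(BJ)/def2-SVP in the gas phase: path 4, -5.2 kcal/mol; path 2, -4.0 kcal/mol, and path 1, -3.6 kcal/mol, and path 3, -3.5 kcal/mol, about the same.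

Now we put two of these paths next to each other on the board. Path 4 is favoured over path 2, of the paths computed. In the calculation, the barrier in electronic energy above the separated molecules at ωB97M-V/def2-TZVP//B3LYP-D3(BJ)/def2-SVP in the gas phase of path 2 lies 1.2 kcal/mol above that of path 4. For the whole fork we write down a range of 1.7 kcal/mol between the lowest and the highest value of the barrier in electronic energy above the separated molecules at ωB97M-V/def2-TZVP//B3LYP-D3(BJ)/def2-SVP in the gas phase in the series.

What do the four transition states look like? By bond order is meant the Wiberg bond order in the IAO basis, by charge the IAO charge, at B3LYP-D3(BJ)/def2-SVP. The transition state is early in all four paths.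

We take the paths one at a time. On path 2, the two forming bonds have made 16% of their change in bond order on average at the transition state of path 2, and C3-C7 and C6-C1 are about equally far along at the transition state of path 2. Path 2 also has a synchronicity of 0.97 at the transition state of path 2. Moving to path 1, the two forming bonds have made 18% of their change in bond order on average at the transition state of path 1, and C6-C1 and C3-C7 are about equally far along at the transition state of path 1. Path 1 also has a synchronicity of 1.00 at the transition state of path 1. Then for path 4, the two forming bonds have made 18% of their change in bond order on average at the transition state of path 4, and C3-C1 and C6-C7 are about equally far along at the transition state of path 4. Path 4 also has a synchronicity of 0.96 at the transition state of path 4. Finally, on path 3, the two forming bonds have made 19% of their change in bond order on average at the transition state of path 3, and C3-C1 and C6-C7 are about equally far along at the transition state of path 3. Path 3 also has a synchronicity of 0.92 at the transition state of path 3.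

Now the charges on the atoms that bond. Where C3 bonds to C7, we find a charge of -0.31 e on C3 at the transition state of path 2 and a charge of -0.32 e on C3 at the transition state of path 1. Where C3 bonds to C1, we find a charge of -0.33 e on C3 at the transition state of path 4 and a charge of -0.32 e on C3 at the transition state of path 3. The alkene carbons on path 2 carry a charge of -0.17 e on C1 at the transition state of path 2 and a charge of -0.01 e on C7. Those on path 4 carry a charge of -0.16 e on C1 at the transition state of path 4 and a charge of -0.02 e on C7.

Next we look at the products. Path 2 comes to a reaction energy of -78.5 kcal/mol in electronic energy between the separate, relaxed molecules of the two sides at ωB97M-V/def2-TZVP//B3LYP-D3(BJ)/def2-SVP in the gas phase on path 2. Path 1 comes to a reaction energy of -80.0 kcal/mol in electronic energy between the separate, relaxed molecules of the two sides at ωB97M-V/def2-TZVP//B3LYP-D3(BJ)/def2-SVP in the gas phase on path 1. Path 4 comes to a reaction energy of -80.7 kcal/mol in electronic energy between the separate, relaxed molecules of the two sides at ωB97M-V/def2-TZVP//B3LYP-D3(BJ)/def2-SVP in the gas phase on path 4. Path 3 comes to a reaction energy of -81.5 kcal/mol in electronic energy between the separate, relaxed molecules of the two sides at ωB97M-V/def2-TZVP//B3LYP-D3(BJ)/def2-SVP in the gas phase on path 3.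

A second pair of barriers goes up beside the first. Path 4 has a barrier on path 4 of -8.2 kcal/mol in electronic energy above the separated molecules at B3LYP-D3(BJ)/def2-SVP in the gas phase. Path 2 has a barrier on path 2 of -6.5 kcal/mol in electronic energy above the separated molecules at B3LYP-D3(BJ)/def2-SVP in the gas phase.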